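Notes to self: one reactant, two channels. The reactant is `C[N:1]([C:5]#[N:7])[C:3](=O)[OH:9]`. N1 carries a methyl group, a cyano group made of C5 and its nitrogen N7, and C3, which bears a carbonyl oxygen and the hydroxyl oxygen O9. Each channel breaks one bond at N1, and they differ in which one.

Channel 2 is drawn `C[N:1]([C:5]#N)[C:3](=O)[OH:9]>>C[N:1]=[C:3]=O.N#[C:5][OH:9]`. Here O9-C5 forms, while N1-C5 breaks and C3-O9 breaks. N1-C3 rises to a double bond. The product side is two molecules, `CN=C=O` and `N#CO`.

Channel 1 is drawn `C[N:1]([C:5]#[N:7])[C:3](=O)O>>C[N:1]=[C:5]=[N:7][C:3](=O)O`. In the reactant C3 is bonded to N1; in the product it is bonded to N7. So C3-N7 forms and N1-C3 breaks, and the product side is one molecule, `C[N:1]=[C:5]=[N:7][C:3](=O)O`. N1-C5 gains double-bond character, and the drawn product has double bonds on both sides of C5.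

At each transition state the reacting atoms form a ring of four atoms: N1, C3, O9 and C5 in channel 2; N1, C3, N7 and C5 in channel 1.

A note for later: bond orders are Wiberg bond orders in the IAO basis and charges are IAO charges, at B3LYP-D3(BJ)/def2-SVP on the data set's geometries.

Open questions: how far has each changing bond come at each saddle point, how high is each barrier, and what sets the two transition states apart?

Channel 2 has three bonds to look at, and its saddle point shows 1.54 Å for O9-C5 and 1.52 Å for N1-C5 and 1.90 Å for C3-O9 at the transition state of channel 2. On the two breaking bonds there: C3-O9 is further along than N1-C5 at the transition state of channel 2.

Channel 1 has two, one forming and one breaking: C3-N7 at the transition state of channel 1, 2.19 Å, and N1-C3, 2.19 Å, are about the same. Their progress is a separate question from their lengths: N1-C3 is further along than C3-N7 at the transition state of channel 1. Now the position of each saddle point between its two sides: the transition state is central in both channels.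

Now the energies. The level is B3LYP-D3/TZVP in the gas phase and the energies are given in electronic energy, unless something else is named; a barrier is counted from the reactant as the data set optimised it on its own. The energies are the RGD1 data set's own, at B3LYP-D3/TZVP; the set assigned each saddle point to its reaction with a trained classifier and reports no path followed from any of them at a DFT level; bond orders and charges are ours, at B3LYP-D3(BJ)/def2-SVP on the data set's geometries.

For the two barriers: from channel 1 to channel 2 the barrier in electronic energy at B3LYP-D3/TZVP in the gas phase (above the reactant as the data set optimised it on its own) goes down by 6.8 kcal/mol, from 75.1 kcal/mol to 68.3 kcal/mol. No winner is named among these channels: the data set holds further channels from this reactant that are not told here.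

Next, the two product sides: the reaction energy in electronic energy at B3LYP-D3/TZVP in the gas phase (between the molecules of the two sides, each as the data set optimised it on its own) on channel 2, 26.6 kcal/mol, is higher than that on channel 1, 4.2 kcal/mol.

What do the two transition states look like in charge? C3 takes part in both rings, and it carries 0.56 e on C3 at the transition state of channel 2 and 0.66 e on C3 at the transition state of channel 1. N1 is another atom that both rings share: the charge on N1 at the transition state of channel 1, -0.39 e, is more negative than that at the transition state of channel 2, -0.16 e.

Does the charge on N1 at the transition state go along with the barrier here?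

In this pair the lower barrier in electronic energy at B3LYP-D3/TZVP in the gas phase goes with the less negative charge on N1 at the transition state.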